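What sits on the reacting atoms? In `C=[CH:5]C` the carbon C5 is one end of a double bond; it carries a methyl group and the hydrogen H5. In `[H]/[N:3]=[C:1](\N)[CH3:4]` the carbon C1 is double-bonded to N3, which bears one hydrogen, and C1 also carries an amino group and the methyl carbon C4, one of whose hydrogens is H4.

Which bonds have to change to give `C=[C:5](C)[NH:3][C:1](=[CH2:4])N` and `[H][H]`? N3-C5 forms and H4-H5 forms. C5-H5 breaks and C4-H4 breaks. In the drawn structures C1-N3 drops to a single bond and C4-C1 rises to a double bond. The reacting atoms C5, H5, H4, C4, C1 and N3 make a ring of six at the saddle point.

What would one expect from the structures alone? The forecaster reasoned that two strong bonds to hydrogen must be given up for little return, so it expected a very demanding barrier. The forecaster thought C4-H4 the weaker of the two breaking bonds, since the electron density left on C4 could spread into the neighbouring carbon-nitrogen unit. It reasoned that C5-H5 should resist stretching, and it expected C4-H4 to be the one stretched further and further along.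

The RGD1 data set reports no path followed from this saddle point at a DFT level; it assigned the saddle point to this reaction with a trained classifier. The saddle point and the energies are the set's: electronic energies at B3LYP-D3/TZVP in the gas phase, each side as the set optimised it, each molecule on its own. Ours, at B3LYP-D3(BJ)/def2-SVP on the set's geometries, are the bond orders (Wiberg, IAO basis) and the IAO charges.

How long are the four forming and breaking bonds at the saddle point? The calculation gives H4-H5 at 1.01 Å and N3-C5 at 1.52 Å and C5-H5 at 1.43 Å and C4-H4 at 1.44 Å at the transition state. On the bond at the alkene carbon: the forecast of 1.40 Å for C5-H5 was 0.03 Å too short, which counts as a hit. On the bond at the methyl carbon: the forecast of 1.50 Å for C4-H4 was 0.06 Å too long, which counts as a hit.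

How far has each bond come? On the breaking pair: C5-H5 stands at 53% of its change in bond order, and C4-H4 stands at 54% of its change in bond order. On their comparison: the blind forecast that C4-H4 would be further along than C5-H5 at the transition state does not hold: at the transition state, C4-H4 and C5-H5 are about equally far along. On the forming pair: N3-C5 stands at 82% of its change in bond order at the transition state, and H4-H5 stands at 40% of its change in bond order. N3-C5 is further along than H4-H5 at the transition state.

What of the two bonds inside the amidine? The calculation gives a C1-N3 bond order of 1.30 at the transition state and a C4-C1 bond order of 1.31.

Which side does the saddle point look like? On average the four forming and breaking bonds stand at 57% of their change in bond order, and this is a central transition state.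

How high is the barrier? The calculation gives a barrier above the separate reactants that comes to 78.7 kcal/mol. On this height: the blind forecast of 72.0 kcal/mol for the barrier was 6.7 kcal/mol too low.

How do the two sides compare? The calculation gives a reaction energy that comes to 24.1 kcal/mol. For the back reaction it gives a 54.6 kcal/mol reverse barrier above the separate products.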